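The step is drawn as `C[Si](C)(C)C/[N:2]=[CH:3]/[O:6][C:5](C)=O>>C[Si](C)(C)C[N:2]([C:5](C)=O)[CH:3]=[O:6]`. As drawn, from left to right, this step is a Mumm rearrangement.

On the left stands an isoimide, an open chain in which a trimethylsilylmethyl group sits on N2, its silicon atom one methylene carbon away from that nitrogen. N2 is joined by a double bond to C3, a carbon bearing one hydrogen. C3 also carries O6, and O6 links it to C5, the carbonyl carbon of an acetyl group. C5 bears two oxygens, O6 and an unlabelled carbonyl oxygen, and N2 and C5 are unbonded on this side. On the right stands an imide, in which N2 carries two carbonyl groups: the acetyl group through C5, and a formyl group made up of C3 and O6. Reactant and product are isomers, a single molecule on each side of the arrow, and neither is drawn with a ring. N2-C5 is the new bond on the product side, and O6-C5 is gone. C3-O6 rises to a double bond and C3-N2 drops to a single bond.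

In this class one molecule becomes another; both reaction energies are taken between the reactant and the product, each at its lowest located minimum, the reactant side's energy being taken off the product side's; geometries, harmonic frequencies and energies are all computed at B3LYP-D3(BJ)/def2-SVP in the gas phase. A correction of +1.0 kcal/mol leads from this step's reaction energy of -18.8 kcal/mol in electronic energy to -17.8 kcal/mol with zero-point energy. Every vibration keeps some energy even at absolute zero, its zero-point energy; the number of molecules stays the same, so no free motion is traded for vibration: the correction comes from vibrations that have grown stiffer or softer. Taking every class together, over 14,077 computed steps in which one molecule becomes another, none larger than 26 non-hydrogen atoms, the median of the corrections is 0.0 kcal/mol and four in five fall between -0.9 kcal/mol and +1.8 kcal/mol; for a step whose class is not counted, that gives: the electronic reaction energy as it stands, margin 1.8 kcal/mol. In this one class 147 steps are counted: median correction +0.9 kcal/mol, four fifths of them between +0.4 kcal/mol and +1.1 kcal/mol; this step lies inside that range. The reaction energy with zero-point energy of a further step of this class is estimated by its electronic reaction energy plus 0.9 kcal/mol, the margin being 0.5 kcal/mol (how far that range reaches from its median); both margins are on the correction between the two kinds of energy, neither on the level's own error. Worked on this step, the rule by the count of molecules keeps -18.8 kcal/mol; computed: -17.8 kcal/mol; 1.0 kcal/mol apart, inside the count's margin of 1.8 kcal/mol. Worked with the class's median, -18.8 kcal/mol plus 0.9 kcal/mol comes to -17.9 kcal/mol, 0.1 kcal/mol from the computed -17.8 kcal/mol, inside the class's margin of 0.5 kcal/mol; the nearer estimate is the class's.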